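`CC(=O)[C:2]([CH2:5][CH2:6][CH:8]=[CH2:1])=[CH2:3]`

Six carbon atoms make up the ring in which the bonds change: C3, C2, C5, C6, C8 and C1. In the reactant `CC(=O)[C:2]([CH2:5][CH2:6][CH:8]=[CH2:1])=[CH2:3]` five of the six links of that ring are already drawn. C3 is doubly bonded to C2, C2 carries the acetyl group and is singly bonded to C5, C5 is joined to C6, C6 to C8, and C8 is doubly bonded to the terminal carbon C1. The two methylene ends, C1 and C3, have no bond to each other.

The product `CC(=O)[C:2](=[CH2:5])[CH2:3][CH2:1][CH:8]=[CH2:6]` shows what has to happen. C1-C3 forms and C6-C5 breaks. C2-C3 drops to a single bond while C5-C2 rises to a double bond. C1-C8 drops to a single bond while C8-C6 rises to a double bond. Written without labels, the product is `C=CCCC(=C)C(C)=O`, the same molecule as the reactant, with C2 still carrying the acetyl group. In the calculated transition state the ring of six atoms has the chair shape.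

Three things are open. In what order do the two single bonds change? Where on the path does the transition state lie? How high is the barrier?

Two conventions come in ahead of the numbers. On the bonds, by bond order is meant the Wiberg bond order in the IAO basis, by charge the IAO charge. On the energies, energies are given in electronic energy at B3LYP-D3(BJ)/def2-SVP in the gas phase, unless something else is named, and a barrier is counted from the minimum at the reactant end of the path.

What is there to look at on the reactant side of the path? The gap between the methylene ends C1 and C3, and the link from C6 to C5 across the ring from it. The calculation gives a point there: at 23% of the stretch of the path in which the bonds change the electronic energy at B3LYP-D3(BJ)/def2-SVP in the gas phase is 17.9 kcal/mol above the minimum at the reactant end of the path, with C1-C3 at 2.24 Å (bond order 0.20), C6-C5 at 1.62 Å (0.90).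

Do the two bonds change in one stage or in two? According to the calculation, along the path the bonds change in one stage.

Which of the two comes along sooner? The calculation finds that along the path C6-C5 lags behind C1-C3.

Where does the top of the path stand? The calculation finds that the transition state lies at 52% of the stretch of the path in which the bonds change.

How high is that top? For the chair transition state the calculation gives a barrier of 28.1 kcal/mol in electronic energy above the minimum at the reactant end of the path at B3LYP-D3(BJ)/def2-SVP in the gas phase. A second energy on the same geometry gives a barrier of 33.4 kcal/mol in electronic energy above the minimum at the reactant end of the path at ωB97M-V/def2-TZVP//B3LYP-D3(BJ)/def2-SVP in the gas phase.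

What remains is the product side. The same two distances are the ones to look at, now with the roles of the two pairs of atoms exchanged in the drawn structures. For the molecule near the product end the calculation finds that at 97% of the stretch of the path in which the bonds change the electronic energy at B3LYP-D3(BJ)/def2-SVP in the gas phase is 11.8 kcal/mol above the minimum at the reactant end of the path, with C1-C3 at 1.58 Å (bond order 0.94), C6-C5 at 2.54 Å (0.08).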